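`c1(n[o:4][c:5]([C:2](=[O:8])[NH:7][c:3]2nn(CC(=O)N3CCOCC3)c(c2)C)[cH:6]1)-c1ccccc1O`

The part that moves is C2-N7, the bond from the carbonyl carbon to the amide nitrogen.

`c1(n[o:4][c:5]([C:2](=[O:8])[NH:7][c:3]2nn(CC(=O)N3CCOCC3)c(c2)C)[cH:6]1)-c1ccccc1O`

No bond forms or breaks: this is a turn around the bond from carbon to nitrogen in an N-aryl amide. I read the groups around it. N7 holds H7 and the pyrazole carbon C3. C2 holds O8 and the isoxazole carbon C5. The pyrazole also bears a methyl group and a side chain ending in a morpholine amide. The isoxazole carries a hydroxyphenyl ring. The source of coordinates and energies is OrbMol v2, which is a neural network potential.

The forecaster took C2-N7 for a partial double bond, with the lone pair of N7 feeding into the carbonyl. It read the start as the unusual cis-type amide, with H7 beside O8 and the pyrazole carbon C3 facing the isoxazole ring, and the end as the ordinary form. It reasoned that the end had to lie clearly lower: the crowding between the rings eased, a pyrazole ring hydrogen touched O8 weakly, H7 leaned toward O4, and the ring systems lay flat and conjugated. It also charged the start with repulsion between the lone pairs of a pyrazole nitrogen and the ring atoms near C6. For the saddle point it pictured the lone pair of N7 leaving the carbonyl and N7 going pyramidal. It judged the barrier from the ordinary form as that of an aryl amide in the gas phase, with the pyrazole competing for the lone pair and the electron-poor isoxazole only partly offsetting this, and then took away the energy gap to reach the barrier from the higher start. It pictured the axis stretched almost to a single bond at the transition state.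

Now the calculation. I follow the atoms first. H7 and C3 trade places: H7 is on the side of O8 at the start, C3 at the end. The torsion angle O8-C2-N7-H7 reads 63° at the saddle, against about 10° at the start and about 180° at the end. At the transition state the torsion angle O8-C2-N7-C3 comes to -59°; it is about -165° at the start and about 0° at the end. At the transition state H7 and C3 straddle the carbonyl plane and lean toward O8. How far does the axis stretch? At the saddle point C2-N7 reads 1.44 Å; it is 1.36 Å at the start and 1.36 Å at the end. On the axis at the transition state the forecaster offered 1.43 Å, which is 0.01 Å too short. I move on to the atoms around it. At the transition state the angle sum at N7 comes to about 330°; it is 360° at the start and 360° at the end. C2-O8 is 1.21 Å at the start, 1.20 Å at the saddle point and 1.21 Å at the end. I look further out. The group joined through C3-N7 turns as well. C2-C5 turns as well on the way. The twist about C2-C5 (zero when flat) moves from about 40° through about 0° at the saddle to about 0°. The contact H7···O4 is 3.4 Å in the transition structure, against 3.8 Å at the start and 2.3 Å at the end.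

I turn to the energies. Gas-phase electronic energy is meant, measured from the first minimum, where nothing else is named. The calculation returns a barrier of 12.6 kcal/mol in electronic energy. The barrier belongs to a single starting conformer. Beside it stands a free energy barrier of 12.7 kcal/mol at 298 K (Grimme's treatment of low modes). For the barrier in electronic energy the forecast came to 11.5 kcal/mol, 1.1 kcal/mol too low. The potential was fitted to ωB97M-V in def2-TZVPD. The end lies 3.9 kcal/mol below the start in electronic energy. In free energy at 298 K the end lies at -3.9 kcal/mol against the start. The forecast of -6.0 kcal/mol for end minus start in electronic energy turned out 2.1 kcal/mol too low. I also note a return barrier of 16.5 kcal/mol in electronic energy. Only one of the two ways over the top was computed.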